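Let us start with what we can read off the drawing, `CC(C)C[C:8]1=[CH:3][CH2:7]O[CH2:1]1`. We have a five-membered ring with one oxygen in it and one double bond. C1 and C7 are the two saturated ring carbons, with the ring oxygen between them. C1 carries H1 and C7 carries H7. C1 is bonded to C8, C7 is bonded to C3, and C8 and C3 share the double bond. The isobutyl group hangs on C8, right next to C1.

The step drawn here, read from left to right, is a loss of dihydrogen from a five-membered ring (a 1,4-elimination across the ring).

On the board, H7-H1 forms, and the C1-H1 and H7-C7 bonds break. C7-C3 and C8-C1 gain double-bond character, and C3-C8 drops to a single bond. That leaves us with `CC(C)Cc1ccoc1` and dihydrogen.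

How hard should this be? The forecaster reasoned that the two hydrogens must be pushed together while still bonded to carbons that stand well apart. It reasoned that C1-H1 and H7-C7 are strong bonds. The forecaster expected the five-membered ring to hold C1 and C7 farther from an ideal geometry than a six-membered diene would.

And the overall energy? The forecaster reasoned that the step trades C1-H1 and H7-C7 for H7-H1 and one extra carbon-carbon pi bond. It expected a modest help from the aromatic stabilisation of the new ring, and it concluded that the loss of dihydrogen would be uphill on a purely electronic scale.

Now we need an energy, and we have to say which one. Unless something else is named, an energy here is an electronic energy at ωB97M-V/def2-TZVP on geometries from B3LYP-D3(BJ)/def2-SVP in the gas phase, and a barrier is counted from the reactant at its lowest located minimum.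

For this saddle point the calculation gives a barrier of 53.9 kcal/mol in electronic energy above the reactant at its lowest located minimum at ωB97M-V/def2-TZVP//B3LYP-D3(BJ)/def2-SVP in the gas phase. The blind forecast of 60.0 kcal/mol for the barrier in electronic energy above the reactant at its lowest located minimum at ωB97M-V/def2-TZVP//B3LYP-D3(BJ)/def2-SVP in the gas phase lies 6.1 kcal/mol over the calculated value.

Comparing the two ends of the step, we arrive at a reaction energy in electronic energy between the separate, relaxed molecules of the two sides at ωB97M-V/def2-TZVP//B3LYP-D3(BJ)/def2-SVP in the gas phase that comes to 14.8 kcal/mol. On that end-to-end comparison, the blind forecast of 13.0 kcal/mol for the reaction energy in electronic energy between the separate, relaxed molecules of the two sides at ωB97M-V/def2-TZVP//B3LYP-D3(BJ)/def2-SVP in the gas phase lies 1.8 kcal/mol under the calculated value and counts as a hit.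

From where do we count the climb? We can also start at the path's own reactant end, and that count yields a barrier of 53.9 kcal/mol in electronic energy above the minimum at the reactant end of the path at ωB97M-V/def2-TZVP//B3LYP-D3(BJ)/def2-SVP in the gas phase.

Next, we keep the geometries and change the method of the energy. With the saddle point and the minima on both sides kept as optimised at B3LYP-D3(BJ)/def2-SVP, the barrier in electronic energy above the reactant at its lowest located minimum in the gas phase comes to 50.9 kcal/mol at B3LYP-D3(BJ)/def2-SVP, 55.8 kcal/mol at M06-2X/6-31G(d), 55.4 kcal/mol at M06-2X/def2-TZVP, 50.1 kcal/mol at PBE0-D3(BJ)/def2-SVP and 53.9 kcal/mol at ωB97M-V/def2-TZVP.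

Let us take the shifts one at a time. Going from B3LYP-D3(BJ)/def2-SVP to M06-2X/6-31G(d)//B3LYP-D3(BJ)/def2-SVP, in electronic energy in the gas phase, raises the barrier, counted from the reactant at its lowest located minimum, by 4.9 kcal/mol. Going from B3LYP-D3(BJ)/def2-SVP to M06-2X/def2-TZVP//B3LYP-D3(BJ)/def2-SVP, in electronic energy in the gas phase, raises the barrier, counted from the reactant at its lowest located minimum, by 4.4 kcal/mol. Going from B3LYP-D3(BJ)/def2-SVP to PBE0-D3(BJ)/def2-SVP//B3LYP-D3(BJ)/def2-SVP, in electronic energy in the gas phase, moves the barrier, counted from the reactant at its lowest located minimum, by 0.9 kcal/mol, which counts as about the same.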